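Which bonds have to be made and which have to change in the step `C[C:5](C)=[N+:7]=[N-:1].CC(=O)[C:3](C)=[CH2:4]>>CC(=O)[C@:3]1(C)[C:5](C)(C)[N:7]=[N:1][CH2:4]1`?

The step drawn here, read from left to right, is a 1,3-dipolar cycloaddition of a diazo compound to an alkene.

Two bonds have to be made, C5-C3 and N1-C4, and no bond is broken outright. C5-N7 drops to a single bond, and C3-C4 drops to a single bond in the same step.

The diazo compound `C[C:5](C)=[N+:7]=[N-:1]` carries its reacting atoms in a chain of three: C5, N7 and N1. C5 bears two methyl groups and no hydrogen, and it is joined by a double bond to N7. N7 carries the formal positive charge and is joined by a double bond to N1, the terminal nitrogen, which carries the formal negative charge. The alkene `[CH2:4]=[C:3](C)C(C)=O` offers two carbons. C3 bears a methyl group and an acetyl group, and C4 is a methylene end with two hydrogens. The carbon end of the chain, C5, bonds to C3, the alkene carbon with the two substituents, and the nitrogen end, N1, bonds to the methylene end, C4. N7 gains no new partner and stays between C5 and N1. N7-N1 is drawn as a double bond on both sides of the arrow. The carbon-oxygen double bond of the acetyl group stands unchanged, and no hydrogen changes its place.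

The product `CC(=O)[C@@:3]1(C)[CH2:4][N:1]=[N:7][C:5]1(C)C` is a neutral molecule with a ring of C3, C5, N7, N1 and C4, closed by the two new bonds. C3 now bears its methyl group, its acetyl group, C4 and C5, and it is a stereocentre as drawn. C5 bears two methyl groups, C3 and N7, and C4 is a methylene group between C3 and N1.

Both barriers count from the separated molecules, at B3LYP-D3(BJ)/def2-SVP in the gas phase, with geometries and harmonic frequencies of that level; in this class two molecules meet at the saddle point.

Vibrations keep half a quantum each even at absolute zero: the zero-point energy; its change on the way to the saddle point goes into the barrier.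

A correction of +2.0 kcal/mol leads from 6.7 kcal/mol in electronic energy to 8.7 kcal/mol with zero-point energy.

641 reactions counted for the class: a median correction of +1.6 kcal/mol, four in five between +1.2 kcal/mol and +2.0 kcal/mol.

For a further reaction of the class: its electronic barrier plus 1.6 kcal/mol, margin 0.4 kcal/mol: enough in at least four of five counted reactions.

Here: 6.7 kcal/mol plus 1.6 kcal/mol makes 8.3 kcal/mol, against 8.7 kcal/mol computed: 0.4 kcal/mol apart, inside the margin.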